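Look at the two ends of the triple bond in `CO[C:7]#[CH:3]`: C7 carries a methoxy group through its oxygen, and C3 carries one hydrogen. And the partner, `N#CCO[BH:6]OCC#N`? Its boron, B6, carries H6 and two oxygens, and each of those oxygens leads on to a methylene with a cyano group on it. You can write the whole step as `CO[C:7]#[CH:3].N#CCO[BH:6]OCC#N>>CO[C:7](=[CH2:3])[B:6](OCC#N)OCC#N`.

The step drawn here, read from left to right, is a hydroboration of an alkyne by a free monomeric borane, boron and hydrogen adding to one side over four centres.

Which bonds change, then? Two bonds form: C7-B6 joins boron to the carbon with the methoxy group, and C3-H6 gives the other alkyne carbon its new hydrogen. One bond breaks, and that is B6-H6. What about the link between the two carbons? You see C7-C3 drawn triple in the alkyne and double in the product. In `[CH2:3]=[C:7](OC)[B:6](OCC#N)OCC#N`, C3 is now a methylene end with two hydrogens, C7 bears boron beside its methoxy group, and B6 has C7 as its new neighbour in place of H6.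

Electronic energies in the gas phase, barriers from the separated molecules; both levels on geometries from B3LYP-D3(BJ)/def2-SVP.

From B3LYP-D3(BJ)/def2-SVP to B3LYP-D3(BJ)/def2-TZVP this step's barrier goes from 22.0 kcal/mol to 27.7 kcal/mol: by +5.7 kcal/mol.

The class's own record, 126 steps computed alike: a median move of +4.9 kcal/mol, eight of ten from +3.5 kcal/mol to +6.2 kcal/mol: this step lies inside that span.

The class's median added to the barrier at B3LYP-D3(BJ)/def2-SVP estimates the barrier at B3LYP-D3(BJ)/def2-TZVP for a next step computed alike, 1.4 kcal/mol being the allowance: it held in eight of ten or more of these steps.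

This step's own barriers, 22.0 kcal/mol at B3LYP-D3(BJ)/def2-SVP and 27.7 kcal/mol at B3LYP-D3(BJ)/def2-TZVP, differ by 5.7 kcal/mol; the sum comes to 26.9 kcal/mol with the median, 0.8 kcal/mol away: within the allowance.

This step belongs to the 126 steps counted.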